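The bonds to be made in `O=[N+]([O-])c1ccc([C:8]#[N+:5][CH2-:2])cc1.C[N:9]=[CH2:1]>>C[N:9]1[CH2:2][N:5]=[C:8](c2ccc([N+](=O)[O-])cc2)[CH2:1]1` are C8-C1 and C2-N9: two new bonds, and the drawing marks none as breaking. C1-N9 drops to a single bond, and N5-C8 drops from a triple to a double bond. C8 carries the benzene ring with the nitro group, and C2 is the methylene end of the nitrile ylide. C1 is the methylene end of the imine, and N9 carries its methyl group. The product `CN1CN=C(c2ccc([N+](=O)[O-])cc2)C1` has a five-membered ring.

As drawn, from left to right, this step is a 1,3-dipolar cycloaddition of a nitrile ylide to an imine.

Two partners have to meet here, and a saddle point lies between them and the ring. How high is it? From which starting point is the climb counted, on which level, in which medium? Does the figure stay put when one of these changes? We begin from one agreed setting.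

Energies are given in electronic energy at ωB97M-V/def2-TZVP//B3LYP-D3(BJ)/def2-SVP in the gas phase, unless something else is named, and a barrier is counted from the separated molecules. The step then has a barrier of 4.9 kcal/mol in electronic energy above the separated molecules at ωB97M-V/def2-TZVP//B3LYP-D3(BJ)/def2-SVP in the gas phase.

The starting point is the next question. The two partners also form a complex, a minimum at the reactant end of the path. What does the climb come to from that minimum? The same saddle point has a barrier of 10.7 kcal/mol in electronic energy above the complex of the two partners at ωB97M-V/def2-TZVP//B3LYP-D3(BJ)/def2-SVP in the gas phase.

And how far apart do the two starting points lie on the level that produced the geometries? Counted from the complex of the two partners the barrier in electronic energy at B3LYP-D3(BJ)/def2-SVP in the gas phase is 7.7 kcal/mol higher than counted from the separated molecules. Keep basis-set superposition in mind: with a double-zeta basis, partners that sit close use each other's basis functions, so the complex and the saddle point both come out a few kcal/mol too low relative to the separated molecules.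

Then comes the level. The geometries stay as they are, and only the energy on them is evaluated anew. What becomes of the barrier? On the geometries optimised at B3LYP-D3(BJ)/def2-SVP, the saddle point's and those of the minima on both sides, the barrier in electronic energy above the separated molecules in the gas phase comes to 3.0 kcal/mol at B3LYP-D3(BJ)/def2-SVP, 8.0 kcal/mol at B3LYP/6-31G(d), 5.9 kcal/mol at M06-2X/def2-TZVP, 3.3 kcal/mol at PBE0-D3(BJ)/def2-TZVP and 4.9 kcal/mol at ωB97M-V/def2-TZVP. Taken one at a time, set against B3LYP-D3(BJ)/def2-SVP, B3LYP/6-31G(d)//B3LYP-D3(BJ)/def2-SVP raises the barrier, counted from the separated molecules, by 5.0 kcal/mol, both in electronic energy in the gas phase. Next, set against B3LYP-D3(BJ)/def2-SVP, M06-2X/def2-TZVP//B3LYP-D3(BJ)/def2-SVP raises the barrier, counted from the separated molecules, by 2.9 kcal/mol, both in electronic energy in the gas phase. Then, set against B3LYP-D3(BJ)/def2-SVP, PBE0-D3(BJ)/def2-TZVP//B3LYP-D3(BJ)/def2-SVP moves the barrier, counted from the separated molecules, by 0.3 kcal/mol, which counts as about the same, both in electronic energy in the gas phase.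

The medium comes at the end of this round. A continuum now surrounds the molecules. How does the count respond in each of two solvents, each with two models? For the polar entry of the pair, going from the gas phase to a conductor-like polarizable continuum model of acetonitrile at B3LYP-D3(BJ)/def2-SVP, in electronic energy, raises the barrier, counted from the separated molecules, by 1.8 kcal/mol. With the second model of that solvent, going from the gas phase to the SMD (solvation model based on density) continuum model of acetonitrile at B3LYP-D3(BJ)/def2-SVP, in electronic energy, raises the barrier, counted from the separated molecules, by 1.1 kcal/mol. In the other solvent, going from the gas phase to a conductor-like polarizable continuum model of toluene at B3LYP-D3(BJ)/def2-SVP, in electronic energy, moves the barrier, counted from the separated molecules, by 0.9 kcal/mol, which counts as about the same. With its second model, going from the gas phase to the SMD (solvation model based on density) continuum model of toluene at B3LYP-D3(BJ)/def2-SVP, in electronic energy, moves the barrier, counted from the separated molecules, by 0.5 kcal/mol, which counts as about the same.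

That leaves the other end of the path. Where does the step lead once both new bonds stand?

The step has a -65.0 kcal/mol reaction energy in electronic energy between the minima at the two ends of the path at ωB97M-V/def2-TZVP//B3LYP-D3(BJ)/def2-SVP in the gas phase. The path also shows a -57.4 kcal/mol reaction energy in electronic energy between the minima at the two ends of the path at B3LYP-D3(BJ)/def2-SVP in the gas phase.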